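Two hydroxyl groups catch your eye in `O[C@H:2]1[CH2:6][CH2:9][C@H:5]1O>>[CH2:6]=[CH2:9].O/[CH:2]=[CH:5]\O`, one on C2 and one on C5. Two carbon-carbon bonds break and two carbon-carbon single bonds become double bonds: this step and the other members of its class, steps that start from one molecule, taken from two public data sets and computed anew, share this pattern of bonds. Membership goes by the changing bonds and by which of them share an atom, not by what else the molecule bears; the largest member has 10 non-hydrogen atoms. What is the molecule on the left? It is a cyclobutane diol, a ring of four carbons. The hydroxyl-bearing carbons C2 and C5 are bonded to each other, and the methylene carbons C6 and C9 are bonded to each other. What else sits on these atoms? C2 and C5 each carry one hydrogen and are stereocentres as drawn, while C6 and C9 each carry two hydrogens. Which bonds go? C2-C6 breaks, and C9-C5 breaks: these are the two ring bonds that link the pair C2, C5 to the pair C6, C9. And what becomes of the remaining ring bonds? C2-C5 rises to a double bond, and C6-C9 rises to a double bond. One molecule becomes two: ethene, with two hydrogens on each of C6 and C9, and an enediol, with one hydrogen and one hydroxyl group on each of C2 and C5, its two hydroxyl groups drawn on the same side of the new double bond. Gas phase, electronic energies, barriers from the minimum at the reactant end of the path; the geometries come from B3LYP-D3(BJ)/def2-SVP. Between B3LYP/def2-SVP and B3LYP-D3(BJ)/def2-SVP this step's barrier moves by -0.8 kcal/mol: from 91.6 kcal/mol to 90.8 kcal/mol. Of its class 67 steps are computed alike: for them that move has a median of -0.5 kcal/mol, and eight of ten lie between -1.0 kcal/mol and -0.1 kcal/mol: this step lies inside that span. A small median move, -0.5 kcal/mol: the allowance is what to mind; what carries over to a next step computed alike is the barrier at B3LYP/def2-SVP plus the class's median, with an allowance of 0.5 kcal/mol, as an estimate of the barrier at B3LYP-D3(BJ)/def2-SVP: eight of ten or more of the counted steps lay inside. This step's own barriers, 91.6 kcal/mol at B3LYP/def2-SVP and 90.8 kcal/mol at B3LYP-D3(BJ)/def2-SVP, differ by 0.8 kcal/mol; the sum with the median, 91.1 kcal/mol, is 0.3 kcal/mol off, within the allowance. This step is one of the 67 steps counted.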